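`Fc1c(F)c(F)c([C:5]#[CH:9])c(F)c1F.C[S:6][OH:1]>>C[S@:6]([C:5](c1c(F)c(F)c(F)c(F)c1F)=[CH2:9])=[O:1]`

`CO[C:5]#[CH:9].C[S:6][OH:1]>>CO[C:5](=[CH2:9])[S@@:6](C)=[O:1]`

Taken from left to right as drawn, each of the two reactions is a syn addition of a sulfenic acid to an alkyne over five centres, giving the vinyl sulfoxide.

Same in both: the left-hand side pairs a terminal alkyne with the sulfenic acid, in which S6 bears a methyl group and O1, and O1 bears H1. The alkyne unit is C5 triple-bonded to C9, with one hydrogen on C9. The right-hand side is a single molecule, the vinyl sulfoxide. Bond bookkeeping, identical for the pentafluorophenyl member and the methoxy member: two bonds form and one breaks. C9-H1 forms, C5-S6 forms, and O1-H1 breaks. C5-C9 is drawn triple on the left-hand side and double on the right-hand side. The sulfur-oxygen bond is drawn single on the left-hand side and double on the right-hand side. On the right-hand side, C9 is a methylene end holding the former H1 and one further hydrogen, and S6 is bonded to C5.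

Now the one group that is changed. In the pentafluorophenyl member, C5 carries a pentafluorophenyl ring, attached through a ring carbon; the five fluorines stand further off, on the remaining ring carbons. In the methoxy member, C5 carries a methoxy group, attached through its oxygen, with the methyl further off. On both sides of each reaction the group sits directly on C5, an atom whose bonds change, and on the right-hand side it shares C5 with S6 and stands next to C9.

Only the kind of energy changes; level and medium stay B3LYP-D3(BJ)/def2-SVP and the gas phase; lower means more negative or less positive, and a lower member is named only where the two differ by more than 1.0 kcal/mol; reactants and products keep the structures optimised at B3LYP-D3(BJ)/def2-SVP, where their harmonic frequencies are computed as well; a reaction energy is, for both members, the difference between the separate, relaxed molecules of the two sides, left-hand side subtracted from right-hand side; free energy is meant at 298.15 K, with each molecule as an ideal gas at 1 atm; both reactions join two molecules into one; the entropy lost with the free motion of two molecules enters only the free energy, with a plus sign.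

For the reaction energy in electronic energy the calculation returns -26.1 kcal/mol for the pentafluorophenyl member and -35.3 kcal/mol for the methoxy member, so that the methoxy member lies 9.2 kcal/mol lower.

Taken in free energy, the reaction energy is -11.7 kcal/mol in the pentafluorophenyl member's case and -19.9 kcal/mol in the methoxy member's, so that the methoxy member lies 8.2 kcal/mol lower.

The difference, the methoxy member's reaction energy less the pentafluorophenyl member's, is itself a reaction energy: that of a formal exchange, the methoxy member's reaction run forwards and the pentafluorophenyl member's run backwards.

The shifts from electronic energy to free energy are +14.4 kcal/mol (the pentafluorophenyl member) and +15.4 kcal/mol (the methoxy member); with its sign, the difference is -9.2 kcal/mol before and -8.2 kcal/mol after the change, 1.0 kcal/mol apart.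

The count for this class covers 279 pairs built from 200 reactions: a pair's difference changes by a median of 0.4 kcal/mol, against 14.5 kcal/mol for a reaction energy alone, both as sizes; in eight pairs out of ten the change is 0.7 kcal/mol or less; a lower member is named in electronic energy in 191 pairs; in free energy that member stays lower in 178, gives way in none, and the call is too close in 13; this pair is one of the pairs counted for the class.

If a further pair from the class is to be judged, take the difference as it stands in electronic energy and use that value in free energy: eight pairs out of ten stay within 0.7 kcal/mol; the lower member stays the lower in 178 of 191 pairs that can be ranked; for a single reaction energy the median shift is 14.5 kcal/mol: at least twice a difference's 0.4 kcal/mol; the 0.7 kcal/mol reflects how the differences scatter, not how accurate the harmonic treatment is.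

This pair's own difference changes by 1.0 kcal/mol between the two settings, outside the rule's 0.7 kcal/mol; the ranking is the same both times: the methoxy member lies lower in electronic energy and in free energy.

How often such an estimate holds was counted on some computed cases of the class; for further cases it may hold less often.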